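`[H]/N=[C:8]1\[C:7](=O)[NH:3][CH2:5]1`

A: Two ring bonds have to go. C5-C8 breaks and N3-C7 breaks. Nothing new forms between the fragments.

B: Show me the ring, please.

A: The reactant is `[H]/N=[C:8]1\[C:7](=O)[NH:3][CH2:5]1`. The ring runs N3, C5, C8, C7 and back to N3. C7 carries the carbonyl oxygen, C8 carries the exocyclic imine nitrogen, and C5 is a methylene group.

B: So the two bonds that break lie opposite each other in that ring. What remains?

A: C5 stays with N3, and C7 stays with C8. C5-N3 rises to a double bond, which gives `[NH:3]=[CH2:5]`. C7-C8 rises to a double bond, which gives `N=[C:8]=[C:7]=O`, a chain of cumulated double bonds with nitrogen at one end and oxygen at the other.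

B: And the shape at the saddle point?

A: There the reacting atoms form a ring of four atoms: N3, C5, C8 and C7.

B: One molecule becomes two, and two single bonds are given up for two new double bonds. How high is the barrier? And how much does the number move when the level is changed on the same structures?

A: The convention comes before any energy: unless something else is named, an energy here is an electronic energy at B3LYP-D3(BJ)/def2-SVP in the gas phase, and a barrier is counted from the minimum at the reactant end of the path. The saddle point and both minima were optimised there, and each other level is a single point on those structures.

B: Then the barriers, one level after another.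

A: The calculation gives the whole series: with the saddle point and the minima on both sides kept as optimised at B3LYP-D3(BJ)/def2-SVP, the barrier in electronic energy above the minimum at the reactant end of the path in the gas phase comes to 76.2 kcal/mol at B3LYP-D3(BJ)/def2-SVP, 76.8 kcal/mol at B3LYP/def2-SVP, 77.8 kcal/mol at M06-2X/def2-TZVP and 78.3 kcal/mol at ωB97M-V/def2-TZVP.

B: What about the energy of the step itself, from end to end of the path?

A: At the level of the optimisation the calculation gives a 64.4 kcal/mol reaction energy in electronic energy between the minima at the two ends of the path at B3LYP-D3(BJ)/def2-SVP in the gas phase. Next to it stands a 64.0 kcal/mol reaction energy in electronic energy between the minima at the two ends of the path at B3LYP/def2-SVP//B3LYP-D3(BJ)/def2-SVP in the gas phase.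

B: And with the two other levels?

A: One gives a 66.5 kcal/mol reaction energy in electronic energy between the minima at the two ends of the path at M06-2X/def2-TZVP//B3LYP-D3(BJ)/def2-SVP in the gas phase. The other gives a 67.3 kcal/mol reaction energy in electronic energy between the minima at the two ends of the path at ωB97M-V/def2-TZVP//B3LYP-D3(BJ)/def2-SVP in the gas phase.

B: Back to the barrier. What does the dispersion term do to it?

A: According to the calculation, at B3LYP-D3(BJ)/def2-SVP, in electronic energy, the D3(BJ) dispersion term moves the barrier, counted from the minimum at the reactant end of the path, by 0.6 kcal/mol, which counts as about the same.

B: Now the shifts against the level of the optimisation, in the same order.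

A: By the calculation, in electronic energy in the gas phase, the change from B3LYP-D3(BJ)/def2-SVP to M06-2X/def2-TZVP//B3LYP-D3(BJ)/def2-SVP raises the barrier, counted from the minimum at the reactant end of the path, by 1.6 kcal/mol.

B: And the remaining level?

A: There, again by the calculation, in electronic energy in the gas phase, the change from B3LYP-D3(BJ)/def2-SVP to ωB97M-V/def2-TZVP//B3LYP-D3(BJ)/def2-SVP raises the barrier, counted from the minimum at the reactant end of the path, by 2.2 kcal/mol.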